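Let us begin with what the forecaster could see: the structures, the bonds that change, the level, the medium and the question asked. It could see no number of the calculation, and neither an energy nor a length was on its board.

We write the reaction up as drawn: `[CH2:4]=[O+:1][O-:9].Cc1ccc([CH:6]=[CH2:8])cc1>>Cc1ccc([C@@H:6]2[O:9][O:1][CH2:4][CH2:8]2)cc1`. As drawn, from left to right, this step is a 1,3-dipolar cycloaddition of a carbonyl oxide to an alkene. Partner A is `[CH2:4]=[O+:1][O-:9]`, which bears O1, C4 and O9, and partner B is `[CH2:8]=[CH:6]c1ccc(C)cc1`, which bears C6 and C8.

Let us read the drawing. In the three-atom unit O1 stands in the middle with a formal positive charge, O9 stands at one end with a formal negative charge, and C4 stands at the other end. The alkene joins C6, which bears the methyl-substituted benzene ring, to C8, the methylene end. Two bonds form, C4-C8 and O9-C6. C4-O1 drops to a single bond, and C8-C6 drops to a single bond. The product carries a five-membered ring with two adjacent oxygen atoms. The transition state we follow is endo.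

Now the forecast. The forecaster reasoned that the terminal oxygen would be very reactive, and it expected an early transition state. The forecaster reasoned that C4 would be the electrophilic end of the dipole and that C8 would be the nucleophilic end of the styrene. It guessed a length for C4-C8 from that pairing. The forecaster expected O9-C6 to benefit from stabilization of incipient charge at C6, and it guessed a length for that bond as well. For the barrier, the forecaster reasoned that the binding within the complex would add to the free-energy cost, and it thought that entropy would penalize bimolecular bond formation.

Now we turn to the calculation, and we fix our convention for energies: barriers are counted from the complex of the two partners; unless something else is named they are given in free energy (low modes after Grimme, 1 M), in the gas phase, at ωB97M-V/def2-TZVP//B3LYP-D3(BJ)/def2-SVP. How high is the climb? The calculation gives a barrier in free energy (low modes after Grimme, 1 M) above the complex of the two partners at ωB97M-V/def2-TZVP//B3LYP-D3(BJ)/def2-SVP in the gas phase that comes to 4.3 kcal/mol. The blind forecast of 11.0 kcal/mol for the barrier in free energy (low modes after Grimme, 1 M) above the complex of the two partners at ωB97M-V/def2-TZVP//B3LYP-D3(BJ)/def2-SVP in the gas phase came out 6.7 kcal/mol too high. The step as a whole carries a reaction energy in free energy (low modes after Grimme, 1 M) between the minima at the two ends of the path at ωB97M-V/def2-TZVP//B3LYP-D3(BJ)/def2-SVP in the gas phase that comes to -57.6 kcal/mol.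

What does it cost to bring the partners into their saddle-point shapes? The electronic distortion energy of partner A at B3LYP-D3(BJ)/def2-SVP in the gas phase, 2.3 kcal/mol, is larger than that of partner B, 1.0 kcal/mol. Against that cost stands an electronic interaction energy of -9.8 kcal/mol between the two distorted partners at the transition state at B3LYP-D3(BJ)/def2-SVP in the gas phase. And which frontier pairing lies closer? The gap from the HOMO of partner A to the LUMO of partner B at B3LYP-D3(BJ)/def2-SVP, 5.7 eV, is larger than the gap from the HOMO of partner B to the LUMO of partner A at B3LYP-D3(BJ)/def2-SVP, 3.5 eV.

Let us go to the geometry. The optimised saddle point has C4-C8 measuring 2.51 Å at the transition state. The forecast of 2.20 Å for C4-C8 came out 0.31 Å too short. The same structure has O9-C6 measuring 2.58 Å. The forecast of 2.42 Å for O9-C6 came out 0.16 Å too short. The ring itself has C4-C8 measuring 1.53 Å at the product end of the path and O9-C6 measuring 1.43 Å.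

How far have the bonds come? We need a measure for that question: by bond order is meant the Wiberg bond order in the IAO basis, by charge the IAO charge, at B3LYP-D3(BJ)/def2-SVP. The saddle point carries a bond order of 0.18 for C4-C8 at the transition state and a bond order of 0.12 for O9-C6. Beside them stand a bond order of 1.46 for C4-O1 and a bond order of 1.72 for C8-C6. C4-C8 has covered 17% of the way to its product bond order, and O9-C6 has covered 11% of the way to its product bond order. On average the two forming bonds stand at 14% of their change in bond order. The blind forecast that the transition state would be early holds: the transition state is early.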